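The parent ketene `[CH2:9]=[C:8]=O` carries just two hydrogens on its methylene end C9, and that carbon is double-bonded to the carbonyl carbon C8. In the second ketene, `C[Si](C)(C)C=[C:1]=[O:5]`, the central carbon C1 is double-bonded to the oxygen O5 and to a carbon that bears one hydrogen and the trimethylsilyl group. Silicon therefore stands one atom away from C1, while C9 and C8 carry no substituent beyond their hydrogens and oxygen. The step as drawn is `O=[C:8]=[CH2:9].C[Si](C)(C)C=[C:1]=[O:5]>>C[Si](C)(C)/C=[C:1]1/[CH2:9][C:8](=O)[O:5]1`. The step drawn here, read from left to right, is a [2+2] cycloaddition of two ketenes to a 4-alkylidene beta-lactone (the diketene type). C9-C1 and C8-O5 are the new bonds, and C9-C8 and C1-O5 each drop to a single bond. C1 keeps its double bond to the carbon bearing the silyl group, and C8 keeps its own oxygen as a carbonyl. The product `C[Si](C)(C)/C=C1/CC(=O)O1` holds a four-membered ring, with the silyl-bearing alkylidene outside it.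

The forecaster reasoned that a substituted ketene is stabilised by its silyl group and should be a sluggish partner. It expected the barrier to reflect the loss of two pi bonds and the build-up of ring tension. The forecaster expected energy to be released overall, since two strong sigma bonds replace two pi bonds. It thought that the new four-membered ring and the partial loss of silyl stabilisation should reduce that gain.

The first question for the calculation is how high the saddle point lies. Barriers are counted from the separated molecules; unless something else is named they are given in electronic energy, in the gas phase, at ωB97M-V/def2-TZVP//B3LYP-D3(BJ)/def2-SVP. The calculation places the step at a barrier of 27.0 kcal/mol in electronic energy above the separated molecules at ωB97M-V/def2-TZVP//B3LYP-D3(BJ)/def2-SVP in the gas phase. On the height of this climb: the blind forecast of 31.0 kcal/mol for the barrier in electronic energy above the separated molecules at ωB97M-V/def2-TZVP//B3LYP-D3(BJ)/def2-SVP in the gas phase lies 4.0 kcal/mol over the calculated value.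

The next question is what other levels make of the same structures. On the geometries optimised at B3LYP-D3(BJ)/def2-SVP, the saddle point's and those of the minima on both sides, the barrier in electronic energy above the separated molecules in the gas phase comes to 25.6 kcal/mol at B3LYP-D3(BJ)/def2-SVP, 28.4 kcal/mol at M06-2X/def2-TZVP, 26.8 kcal/mol at ωB97X-D/def2-SVP, 28.3 kcal/mol at ωB97X-D/def2-TZVP and 27.0 kcal/mol at ωB97M-V/def2-TZVP. Three shifts relate these values to the level of the geometries. In electronic energy in the gas phase, the change from B3LYP-D3(BJ)/def2-SVP to ωB97X-D/def2-SVP//B3LYP-D3(BJ)/def2-SVP raises the barrier, counted from the separated molecules, by 1.2 kcal/mol. In electronic energy in the gas phase, the change from B3LYP-D3(BJ)/def2-SVP to ωB97X-D/def2-TZVP//B3LYP-D3(BJ)/def2-SVP raises the barrier, counted from the separated molecules, by 2.7 kcal/mol. In electronic energy in the gas phase, the change from B3LYP-D3(BJ)/def2-SVP to M06-2X/def2-TZVP//B3LYP-D3(BJ)/def2-SVP raises the barrier, counted from the separated molecules, by 2.8 kcal/mol.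

Two solvents complete the comparison, each treated with two continuum models. Going from the gas phase to a conductor-like polarizable continuum model of toluene at B3LYP-D3(BJ)/def2-SVP, in electronic energy, lowers the barrier, counted from the separated molecules, by 3.0 kcal/mol; going from the gas phase to the SMD (solvation model based on density) continuum model of toluene at B3LYP-D3(BJ)/def2-SVP, in electronic energy, lowers the barrier, counted from the separated molecules, by 3.0 kcal/mol. The remaining pair of models concerns the second solvent. Going from the gas phase to a conductor-like polarizable continuum model of acetonitrile at B3LYP-D3(BJ)/def2-SVP, in electronic energy, lowers the barrier, counted from the separated molecules, by 5.9 kcal/mol; going from the gas phase to the SMD (solvation model based on density) continuum model of acetonitrile at B3LYP-D3(BJ)/def2-SVP, in electronic energy, lowers the barrier, counted from the separated molecules, by 6.8 kcal/mol.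

What remains is where the step leads, once the four-membered ring has closed. The path has a reaction energy of -17.4 kcal/mol in electronic energy between the minima at the two ends of the path at B3LYP-D3(BJ)/def2-SVP in the gas phase. The step shows a reaction energy of -17.7 kcal/mol in electronic energy between the minima at the two ends of the path at ωB97M-V/def2-TZVP//B3LYP-D3(BJ)/def2-SVP in the gas phase. The two sides differ by a reaction energy of -20.1 kcal/mol in electronic energy between the separate, relaxed molecules of the two sides at ωB97M-V/def2-TZVP//B3LYP-D3(BJ)/def2-SVP in the gas phase. The blind forecast of -18.0 kcal/mol for the reaction energy in electronic energy between the separate, relaxed molecules of the two sides at ωB97M-V/def2-TZVP//B3LYP-D3(BJ)/def2-SVP in the gas phase lies 2.1 kcal/mol over the calculated value.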